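Let us take a case where somebody had to commit before any number was on the board. What could the forecaster see? The drawn structures, the list of bonds that change, and the method to be used. What could it not see? Any energy, any length, any bond order of the calculation.

Here is the step: `O=[C:9]1[O:7]C/[C:2](=N/O)[NH:5]1>>O/N=[C:2]1/C[O:7]1.O=[C:9]=[NH:5]`. Look at the reactant `O=[C:9]1[NH:5]/[C:2](=N\O)C[O:7]1` with me. It is a ring of five atoms. O7 is bonded to the carbonyl carbon C9, C9 is bonded to N5, and N5 is bonded to C2, which carries the exocyclic oxime group. A methylene group joins C2 to O7. On the product side you find two molecules, `O/N=[C:2]1/C[O:7]1` and `[NH:5]=[C:9]=O`. What has to change between the two drawings? C2-O7 forms, N5-C2 breaks, and C9-O7 breaks. The four reacting atoms C2, N5, C9 and O7 make up a ring of four atoms at the transition state.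

How did the forecast go? The forecaster reasoned that the carbonyl at C9 could adopt its cumulated product arrangement only with C9-O7 already stretched a good deal. It reasoned that the new bond closes a three-membered ring on a carbon that is already trigonal, and it thought this would be costly. The forecaster argued that the exocyclic double bond at C2 would be pulled out of conjugation with N5. In the forecaster's view the oxime group could not spread the developing charge well, and the products should be poor in stability. The forecaster concluded that the reaction would be strongly uphill, so the transition state should look like the products. It expected the new bond to be already fairly short there, and it expected the breaking carbon-oxygen bond to be well stretched.

Now to the saddle point itself. The calculation gives lengths of 1.75 Å for C2-O7 and 1.86 Å for N5-C2 and 2.17 Å for C9-O7 at the transition state. How far has each bond come? One convention is needed here: by bond order is meant the Wiberg bond order in the IAO basis, by charge the IAO charge, at B3LYP-D3(BJ)/def2-SVP on the data set's geometries. On the share of change at each bond: C2-O7 stands at 49% of its change in bond order at the transition state, N5-C2 stands at 62% of its change in bond order, and C9-O7 stands at 83% of its change in bond order. For the two bonds to O7, at the transition state, C2-O7 is less advanced than C9-O7. The calculation also finds that on average the three forming and breaking bonds stand at 65% of their change in bond order at the transition state. And the bond that stays, between N5 and C9? For it the calculation gives an N5-C9 bond order of 1.64.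

Next you want to know how high the saddle point lies, and that calls for a convention on energies: the level is B3LYP-D3/TZVP in the gas phase and the energies are given in electronic energy, unless something else is named; a barrier is counted from the reactant as the data set optimised it on its own. The energies are the RGD1 data set's own, at B3LYP-D3/TZVP; the set assigned the saddle point to this reaction with a trained classifier and reports no path followed from it at a DFT level; bond orders and charges are ours, at B3LYP-D3(BJ)/def2-SVP on the data set's geometries. For the forward direction the calculation gives a barrier of 98.8 kcal/mol in electronic energy at B3LYP-D3/TZVP in the gas phase (above the reactant as the data set optimised it on its own). Between the two sides it gives a reaction energy of 57.6 kcal/mol in electronic energy at B3LYP-D3/TZVP in the gas phase (between the molecules of the two sides, each as the data set optimised it on its own). For the way back it gives a reverse barrier of 41.2 kcal/mol in electronic energy at B3LYP-D3/TZVP in the gas phase (above the separate products, each as the data set optimised it on its own).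

Now go through the guesses one by one with me. On the look of the saddle point: the blind forecast that the transition state would be late holds: the transition state is late. On the bond that forms: the blind forecast of 1.92 Å for C2-O7 at the transition state came out 0.17 Å too long. On the carbon-oxygen bond that breaks: the forecast of 2.05 Å for C9-O7 came out 0.12 Å too short, which counts as a hit. And on the height: the blind forecast of 58.0 kcal/mol for the barrier in electronic energy at B3LYP-D3/TZVP in the gas phase (above the reactant as the data set optimised it on its own) came out 40.8 kcal/mol too low.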